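I start with the ring. At the saddle point of `C[C:1](=O)[N:5](C)[C:3](C)=[C:4](C)C>>C[C:1](=O)[C:4](C)(C)/[C:3](C)=[N:5]/C`, the reacting atoms C1, N5, C3 and C4 form a ring of four atoms.

Now I read the structures. On the left, C1 is the carbonyl carbon of an acetyl group, and it is bonded to N5. N5 also carries a methyl group and C3. C3 bears a methyl group and is double-bonded to C4. C4 bears two methyl groups. On the right, the acetyl group is bonded to C4.

I go through the bonds one at a time. C1-C4 forms. N5-C1 breaks. N5-C3 rises to a double bond. C3-C4 drops to a single bond. So the acetyl group moves from N5 to C4 in the same step, and every methyl group stays on its atom. I commit to that picture.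

Where do the structures come from? The saddle point and the minima on both sides were optimised at B3LYP-D3(BJ)/def2-SVP in gas phase. The other two levels, M06-2X/def2-TZVP and ωB97M-V/def2-TZVP, are single points on those structures.

That leaves me with open questions. How high is the barrier at the level that found the structures? What does each single point give for it? What is the reaction energy each time? How far does each single-point barrier stand from the one I begin with?

Barriers are counted from the minimum at the reactant end of the path; unless something else is named they are given in electronic energy, in the gas phase, at B3LYP-D3(BJ)/def2-SVP.

I begin with the saddle point as optimised. The calculation gives a 48.2 kcal/mol barrier in electronic energy above the minimum at the reactant end of the path at B3LYP-D3(BJ)/def2-SVP in the gas phase. I keep the structures and turn to the single points. One of them yields a 49.6 kcal/mol barrier in electronic energy above the minimum at the reactant end of the path at M06-2X/def2-TZVP//B3LYP-D3(BJ)/def2-SVP in the gas phase. The other yields a 48.4 kcal/mol barrier in electronic energy above the minimum at the reactant end of the path at ωB97M-V/def2-TZVP//B3LYP-D3(BJ)/def2-SVP in the gas phase.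

Now the two ends of the path. For the optimised minima I get a 12.9 kcal/mol reaction energy in electronic energy between the minima at the two ends of the path at B3LYP-D3(BJ)/def2-SVP in the gas phase. One single point puts it at an 11.0 kcal/mol reaction energy in electronic energy between the minima at the two ends of the path at M06-2X/def2-TZVP//B3LYP-D3(BJ)/def2-SVP in the gas phase. The other puts it at a 9.7 kcal/mol reaction energy in electronic energy between the minima at the two ends of the path at ωB97M-V/def2-TZVP//B3LYP-D3(BJ)/def2-SVP in the gas phase.

Last, I set each single-point barrier against the one I began with. In electronic energy in the gas phase, the change from B3LYP-D3(BJ)/def2-SVP to M06-2X/def2-TZVP//B3LYP-D3(BJ)/def2-SVP raises the barrier, counted from the minimum at the reactant end of the path, by 1.4 kcal/mol. For the remaining single point, in electronic energy in the gas phase, the change from B3LYP-D3(BJ)/def2-SVP to ωB97M-V/def2-TZVP//B3LYP-D3(BJ)/def2-SVP moves the barrier, counted from the minimum at the reactant end of the path, by 0.2 kcal/mol, which counts as about the same.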